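In the reaction `COC[C:4](=O)[C@@:6]1(C)[CH:8]=[CH:9][CH:7]=[CH:2]1>>COC[C:4](=O)[C@@H:8]1[C:6](C)=[CH:2][CH:7]=[CH:9]1`, the ring carbon C6 carries two groups: a methyl group and a methoxyacetyl group, the latter joined to C6 through its carbonyl carbon C4. The ring neighbours of C6 are C8 and C2, and each of them is a vinylic carbon bearing one hydrogen. As drawn, from left to right, this step is a [1,5]-sigmatropic shift of an acyl group around a cyclopentadiene ring.

The reactant is a cyclopentadiene, with a ring of five carbon atoms. C6 is the one saturated ring carbon, and it bears no hydrogen. The other four ring carbons, C8, C9, C7 and C2, each bear one hydrogen and make up the diene, with its double bonds drawn between C8 and C9 and between C7 and C2. Outside the ring, C4 holds the ketone oxygen and a methylene group, and that methylene group carries the methoxy group. Six bonds change in this step: one forms, one breaks and four change their order. C4-C6 breaks and C4-C8 forms, so the acyl carbon C4 passes from C6 to its ring neighbour C8. Within the ring, C6-C2 rises to a double bond and C9-C7 rises to a double bond, while C8-C9 drops to a single bond and C7-C2 drops to a single bond. In the product `COC[C:4](=O)[C@H:8]1[CH:9]=[CH:7][CH:2]=[C:6]1C`, the saturated ring carbon is C8, which bears its hydrogen and the methoxyacetyl group, and C6 is now a vinylic carbon bearing the methyl group.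

Both barriers are electronic energies in the gas phase, counted from the reactant at its lowest located minimum, on geometries from B3LYP-D3(BJ)/def2-SVP. +2.8 kcal/mol: by so much this step's barrier moves from B3LYP-D3(BJ)/def2-SVP, 20.1 kcal/mol, to ωB97M-V/def2-TZVP, 22.9 kcal/mol. In its class, 136 steps computed alike, the same change comes to +2.2 kcal/mol in the median and to between 0.0 kcal/mol and +3.3 kcal/mol in eight of ten: this step lies inside that span. What to allow for on a next step of this class computed alike: 2.2 kcal/mol around the barrier at B3LYP-D3(BJ)/def2-SVP with the class's median added, as in eight of ten or more of these steps. For this step the sum is 22.3 kcal/mol and the barrier at ωB97M-V/def2-TZVP 22.9 kcal/mol: 0.6 kcal/mol apart, within the allowance; with nothing added the two barriers lie 2.8 kcal/mol apart; this step is one of the 136 steps counted.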